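The bonds to be made and broken are read from the reaction `[N-:1]=[N+:5]=[O:7].CN(C)C(=O)[CH:6]=[CH2:2]>>CN(C)C(=O)[C@H:6]1[O:7][N:5]=[N:1][CH2:2]1`: O7-C6 and N1-C2 form, and no link between two atoms is cut outright. As drawn, from left to right, this step is a 1,3-dipolar cycloaddition of nitrous oxide to an alkene. The left side holds two molecules. Nitrous oxide is an open chain of three atoms with N5 in the middle; N1 carries the formal negative charge, N5 the formal positive charge, and O7 none. Its partner, `[CH2:2]=[CH:6]C(=O)N(C)C`, has a double bond between C6 and C2. C2 is a methylene end with two hydrogens. C6 carries one hydrogen and the dimethylamide group, attached through the carbonyl carbon. The right side holds one molecule, `CN(C)C(=O)[C@@H:6]1[CH2:2][N:1]=[N:5][O:7]1`, with no formal charges. Its five-membered ring runs from C6 through O7, N5, N1 and C2 and closes back on C6. The oxygen end of nitrous oxide bonds to the carbon bearing the dimethylamide group, and the terminal nitrogen bonds to the methylene end. O7-N5 drops to a single bond, and C6-C2 drops to a single bond. The double bond of the ring lies between N1 and N5. In the product, C6 is a stereocentre, drawn with one configuration. Both levels are run on one set of geometries, from B3LYP-D3(BJ)/def2-SVP; electronic energies in the gas phase are used throughout; reaction energies are differences between the separate, relaxed molecules of the two sides. This step's reaction energy is -8.7 kcal/mol at B3LYP-D3(BJ)/def2-SVP and -12.6 kcal/mol at ωB97M-V/def2-TZVP: the reaction energy shifts by -3.9 kcal/mol. In this class, with 152 steps counted, the median shift is -5.0 kcal/mol, with eight of ten between -6.2 kcal/mol and -3.9 kcal/mol; this step, one of those counted, lies at the upper end of that span. With a further step of this class in hand, the class's rule gives that step's reaction energy at ωB97M-V/def2-TZVP as the one at B3LYP-D3(BJ)/def2-SVP less 5.0 kcal/mol; 1.2 kcal/mol is the margin (how far that span reaches from its median); what the margin covers is the shift's spread among the counted steps, not the error of either level. Worked on this step, -8.7 kcal/mol less 5.0 kcal/mol makes -13.7 kcal/mol, where ωB97M-V/def2-TZVP gives -12.6 kcal/mol; the difference, 1.1 kcal/mol, is inside the margin.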